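Consider the step `C[C:4](N)([CH3:7])[C:6](C)(C)[N:5](O)O>>C[C:4](N)=[C:6](C)C.O[N:5](O)[CH3:7]`, in which one molecule gives two. How high is the barrier above the reactant, and what are the lengths of C7-N5, C4-C7 and C6-N5 at the transition state? The answer is wanted in this convention. The RGD1 data set gives the saddle point and the energies: electronic energies at B3LYP-D3/TZVP in the gas phase, each side as the set optimised it, each molecule on its own. Ours, on the set's geometries, are the bond orders (Wiberg, IAO basis) and the IAO charges, at B3LYP-D3(BJ)/def2-SVP. The set assigned the saddle point to this reaction with a trained classifier, and it reports no path followed from it at a DFT level.

Which bonds change? In the reactant, C4 carries an amino group and the methyl carbon C7, and its neighbour C6 carries N5 with its two hydroxyl groups. In the products, C7 sits on N5, and C4 and C6 are joined by a double bond. So C4-C7 breaks, C6-N5 breaks, and C7-N5 forms, while C6-C4 rises to a double bond.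

What shape must the saddle point have? The four reacting atoms are C4, C6, N5 and C7, and the changing bonds close them into a ring of four atoms. The methyl group is handed from carbon to nitrogen across that ring.

How long are the three forming and breaking bonds there? The optimised structure has lengths of 1.99 Å for C7-N5 and 2.49 Å for C4-C7 and 1.64 Å for C6-N5 at the transition state.

How far has each bond come in bond order? For the new bond, C7-N5 stands at 48% of its change in bond order. For the two breaking bonds, C4-C7 stands at 64% of its change in bond order, and C6-N5 stands at 23% of its change in bond order.

Do the two breaking bonds differ in what remains of them? Here the bond order of C6-N5 at the transition state, 0.74, is larger than that of C4-C7, 0.36. The carbon-carbon bond that turns double shows a bond order of 1.13 for C6-C4 at the transition state.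

How evenly do the changes go, and where does the saddle point lie between the two sides? The bond orders yield a synchronicity of 0.76 at the transition state, and the transition state is central.

How high is the climb? The calculation finds a barrier above the reactant that comes to 87.0 kcal/mol.

What does the step cost overall, and what does the way back cost? Computed for the step is a reaction energy that comes to 12.8 kcal/mol. The back reaction has a reverse barrier above the separate products that comes to 74.1 kcal/mol.

In short: a barrier of 87.0 kcal/mol above the reactant at B3LYP-D3/TZVP; C7-N5 at 1.99 Å and C4-C7 at 2.49 Å and C6-N5 at 1.64 Å at the transition state.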